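`[C:2](=O)([CH:5]1[CH2:1][CH2:7][C:4]([CH2:6][CH2:8]1)([F:3])[F:9])N1CC(C1)c1nc(-c2cc(Cl)ccc2)no1`

Start with what hangs on the ring: the carbonyl carbon C2 on C5, its amide nitrogen inside a four-membered azetidine ring that carries the oxadiazole and the chlorophenyl group, and the fluorines F3 and F9, both on C4.

`[C:2](=O)([CH:5]1[CH2:1][CH2:7][C:4]([CH2:6][CH2:8]1)([F:3])[F:9])N1CC(C1)c1nc(-c2cc(Cl)ccc2)no1`

You asked: how tall is the barrier out of the chair? The step is a cyclohexane ring leaving its chair. The atoms that travel are the six ring atoms C5-C8-C6-C4-C7-C1, with C5 and C4 facing each other across the ring. Both geometries and energies stem from a neural network potential, OrbMol v2.

The forecaster saw only the drawing and the motion, and judged that the ring began in its best chair, with the amide carbonyl equatorial and no axial strain to release. Leaving that chair was therefore taken to cost about what the parent ring pays, mainly for forcing several ring bonds towards eclipsing at a half-chair-like geometry while the ring angles distorted. The geminal fluorines seemed to change this only a little: one had to be axial in any chair, yet they were mistakenly thought to eclipse more cheaply than hydrogens (the cost is really about the same or slightly higher) and their carbon tolerated angle changes fairly well, which led the forecaster to set the barrier slightly under the parent value. In the twist-boat, C2 was pictured staying pseudo-equatorial, clear of serious flagpole contact, with the amide rotating to keep its conjugated plane comfortable. The azetidine, oxadiazole and chlorophenyl portion was thought too remote to matter and simply trailed along. The polar carbon-fluorine bonds and the carbonyl were allowed a slight electrostatic benefit in the gas phase as their orientation changed. The twist-boat was accordingly placed a little below the parent ring's gap.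

Here is what came back. C2 on C5 is equatorial, F3 on C4 is axial and F9 on C4 is equatorial in the starting chair. A chair stands at the start and a twist-boat at the end. The ring's puckering amplitude moves from 0.56 Å through 0.58 Å at the saddle to 0.78 Å. Counting starts at the first minimum, with gas-phase electronic energy. The climb out of the chair costs a barrier of 9.8 kcal/mol. The path began from a single initial conformer. For the barrier the forecast came to 10.2 kcal/mol, 0.4 kcal/mol too high. The second minimum sits 4.5 kcal/mol above the first. From there the twist-boat faces a barrier of 5.3 kcal/mol for the way back. For end minus start the forecast stood at 5.4 kcal/mol, 0.9 kcal/mol too high. The potential imitates ωB97M-V with def2-TZVPD. A chair with an axial group need not be the lower of the ring's two chairs. The opposite chair lies beyond this step and was not calculated.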